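`CC(O)(C[CH:8](C)C)[C:4](O)=[O:2]`

The ring of the reacting atoms at the saddle point has four members, C8, H8, O2 and C4, in the step drawn as `CC(O)(C[CH:8](C)C)[C:4](O)=[O:2]>>CC1(O)C[C:8](C)(C)[C:4]1(O)[OH:2]`. The steps classed with this one are steps that start from one molecule, taken from two public data sets and computed anew; they share one pattern of bonds with it: a carbon-carbon bond forms, a hydrogen-oxygen bond forms, a carbon-hydrogen bond breaks and a carbon-oxygen double bond becomes a single bond. In the steps of one class the same bonds change and the same ones share an atom; the members have at most 10 non-hydrogen atoms. The reactant, `C[CH:8](C)CC(C)(O)[C:4](=[O:2])O`, is a neutral carboxylic acid with a main chain of five carbons. C4 is the carboxyl carbon: it carries the double bond to O2, a hydroxyl group and a single bond to the next carbon of the chain. That next carbon bears a methyl group, a hydroxyl group and a methylene group. The methylene group links it to C8, a tertiary carbon that bears two methyl groups and one hydrogen, H8. Two carbons stand between C4 and C8 in the reactant chain. In this step the C8-H8 bond breaks and the O2-H8 bond forms, which places H8 on O2. The C8-C4 bond forms in the same step, and C4-O2 drops to a single bond. C4 has three neighbours in the reactant and four in the product, while C8 has four in both, with C4 in the place of H8. The product, `C[C:8]1(C)CC(C)(O)[C:4]1(O)[OH:2]`, is a neutral isomer of the reactant and a cyclobutane, with a ring of four carbons as drawn. In it C4 bears two hydroxyl groups, one of them the new hydroxyl group of O2 and the former H8, and C8 bears two methyl groups and no hydrogen. Measured from the minimum at the reactant end of the path, the two barriers share one level, B3LYP-D3(BJ)/def2-SVP in the gas phase, which also gave geometries and harmonic frequencies; in this class one molecule passes through the saddle point. To the electronic barrier is added the change in zero-point energy, the energy that a molecule's vibrations keep even at absolute zero. This step's barrier is 89.1 kcal/mol in electronic energy and 84.7 kcal/mol with zero-point energy: a correction of -4.4 kcal/mol. In the 96 steps counted for this class the median correction is -3.5 kcal/mol, four in five from -4.5 kcal/mol to -2.6 kcal/mol; this step's correction lies inside that range. Taking 3.5 kcal/mol off the electronic barrier of each of these steps gave the one with zero-point energy to within 1.0 kcal/mol in at least four cases in five: the margin to keep. For this step the median correction gives 85.6 kcal/mol, the computed barrier 84.7 kcal/mol: a gap of 0.9 kcal/mol, inside the margin.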